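`COC(=O)OC/[C:3]([CH2:5]OC(=O)OC)=[O+:6]/[O-:8]`

Notes to self on this step. C3 is the carbon of a carbonyl oxide: it is double-bonded to O6, O6 carries the formal plus charge, and O8 at the end of the unit carries the formal minus charge. C3 also bears two arms drawn alike, each a methylene carbon whose oxygen leads on to a methyl carbonate group. C5 is the methylene carbon of one arm, and H5 is one of its two hydrogens. In the reactant the arms differ only in lying syn or anti to O8; C5 belongs to the syn one.

The reaction as drawn: `COC(=O)OC/[C:3]([CH2:5]OC(=O)OC)=[O+:6]/[O-:8]>>COC(=O)OC/[C:3](=[CH:5]\OC(=O)OC)[O:6][OH:8]`.

The step drawn here, read from left to right, is a 1,4-shift of a hydrogen from the syn alkyl group of a carbonyl oxide to its end oxygen.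

The left side is a single molecule, the carbonyl oxide with its two arms. The right side is also a single molecule, an alkene that carries a hydroperoxide group. New on the product side is H5-O8, and gone is H5-C5: H5 passes from C5 to O8. C5-C3 rises to a double bond, and C3-O6 drops to a single bond. The formal charges on O6 and O8 are absent from the product. There, O8 is the end oxygen of the hydroperoxide group and holds the former H5. C5 is an alkene carbon with one hydrogen and the oxygen of its methyl carbonate group. C3 is the other alkene carbon, bearing O6 and the second methylene arm.

Electronic energies in the gas phase are used throughout; one set of geometries, optimised at B3LYP-D3(BJ)/def2-SVP, serves both levels; a reaction energy is the difference between the reactant and the product, each at its lowest located minimum. The reaction energy of this step is -24.0 kcal/mol at M06-2X/def2-TZVP, -22.1 kcal/mol at ωB97M-V/def2-TZVP, a shift of +1.9 kcal/mol. For this class (62 counted steps), the shift has a median of +1.7 kcal/mol, eight of ten from +1.3 kcal/mol to +2.2 kcal/mol; among those counted, this step lies inside that span. With a further step of this class in hand, add 1.7 kcal/mol to its reaction energy at M06-2X/def2-TZVP to estimate the one at ωB97M-V/def2-TZVP, usually to within 0.5 kcal/mol (how far the span above reaches from its median); the margin is on the shift between the two levels alone, not on how accurate either level is. This step by the rule: -24.0 kcal/mol plus 1.7 kcal/mol comes to -22.3 kcal/mol; the calculation at ωB97M-V/def2-TZVP has -22.1 kcal/mol; 0.2 kcal/mol apart, inside the margin.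

How often such an estimate holds was counted on some computed cases of the class; for further cases it may hold less often.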